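`C[NH:3][CH3:4]`

Let us draw the ring in which everything happens: C4, H4a and H4b, three atoms, and that triangle is the ring of the reacting atoms at the saddle point. We start from `C[NH:3][CH3:4]`. The methyl carbon C4 sits on the nitrogen N3, and it carries both H4a and H4b.

Now we read the change off the drawing. C4-H4a breaks. C4-H4b breaks. H4a-H4b forms, and the two hydrogens leave as `[H][H]`. What stays is `[H]/[C-:4]=[NH+:3]/C`: C4 keeps one hydrogen and is drawn with a negative formal charge, N3 with a positive one, and C4-N3 rises to a double bond. One carbon gives up both hydrogens, and its neighbour N3 keeps its own.

So what do we want to know? How high is the saddle point of such a step, and how does that height read when we ask other levels about the same structures?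

Before any energy goes on the board we fix our convention: barriers are counted from the minimum at the reactant end of the path; unless something else is named they are given in electronic energy, in the gas phase, at B3LYP-D3(BJ)/def2-SVP.

The climb to the triangle then comes out as a barrier of 78.1 kcal/mol in electronic energy above the minimum at the reactant end of the path at B3LYP-D3(BJ)/def2-SVP in the gas phase. On the board next we write a barrier of 85.8 kcal/mol in electronic energy above the minimum at the reactant end of the path at M06-2X/def2-TZVP//B3LYP-D3(BJ)/def2-SVP in the gas phase. Below it goes a barrier of 83.5 kcal/mol in electronic energy above the minimum at the reactant end of the path at ωB97M-V/def2-TZVP//B3LYP-D3(BJ)/def2-SVP in the gas phase.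

And where does the path end? For the product side we write a reaction energy in electronic energy between the minima at the two ends of the path at B3LYP-D3(BJ)/def2-SVP in the gas phase that comes to 65.1 kcal/mol. Under it we put a reaction energy in electronic energy between the minima at the two ends of the path at M06-2X/def2-TZVP//B3LYP-D3(BJ)/def2-SVP in the gas phase that comes to 64.9 kcal/mol. The third entry is a reaction energy in electronic energy between the minima at the two ends of the path at ωB97M-V/def2-TZVP//B3LYP-D3(BJ)/def2-SVP in the gas phase that comes to 63.9 kcal/mol.

What remains are the differences for the barrier, taken in the order we have kept all along. In electronic energy in the gas phase, the change from B3LYP-D3(BJ)/def2-SVP to M06-2X/def2-TZVP//B3LYP-D3(BJ)/def2-SVP raises the barrier, counted from the minimum at the reactant end of the path, by 7.7 kcal/mol. In electronic energy in the gas phase, the change from B3LYP-D3(BJ)/def2-SVP to ωB97M-V/def2-TZVP//B3LYP-D3(BJ)/def2-SVP raises the barrier, counted from the minimum at the reactant end of the path, by 5.4 kcal/mol.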